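`[CH:2]#[N+:6][CH2-:5].COc1ccc([C:9]#[CH:4])cc1>>COc1ccc([C:9]2=[CH:4][CH2:5][N:6]=[CH:2]2)cc1`

`[CH:2]#[N+:6][CH2-:5].COC[C:9]#[CH:4]>>COC[C:9]1=[CH:4][CH2:5][N:6]=[CH:2]1`

The two reactions drawn here belong to one class: read from left to right, each is a 1,3-dipolar cycloaddition of a nitrile ylide to an alkyne.

The single change between the two structures is the group on C9. The 4-methoxyphenyl member carries a benzene ring there, bonded through the ring carbon opposite the one with the methoxy group; the methoxymethyl member carries a methylene carbon bonded to the oxygen of a methoxy group. The nitrile ylide is the same molecule in both reactions, a chain of three heavy atoms: C2 bears one hydrogen and a triple bond to N6, N6 has a formal positive charge, and C5, bonded to N6, is a methylene carbon with a formal negative charge. Each partner is a terminal alkyne, with C4 as the end that bears hydrogen and C9 as the substituted end. In both reactions two bonds form, C2-C9 and C5-C4, and none breaks as drawn. C9-C4 drops to a double bond, and the triple bond between C2 and N6 becomes a double bond. The changed group therefore sits directly on an atom that gains a bond. Each product is a neutral five-membered ring of four carbons and one nitrogen. In it, C9 carries the changed group and is joined to C2 and C4, and C5 is a methylene carbon between N6 and C4.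

At 1.0 kcal/mol or less a gap counts as too close to call; the zero of both barriers is the separated molecules; one set of geometries, from B3LYP-D3(BJ)/def2-SVP, serves both levels; the barriers are given in electronic energy, in the gas phase. At B3LYP/def2-SVP, the 4-methoxyphenyl member has a barrier of 13.3 kcal/mol and the methoxymethyl member one of 9.5 kcal/mol: the two lie 3.8 kcal/mol apart, and the methoxymethyl member has the lower barrier. At B3LYP-D3(BJ)/def2-SVP the barrier is 8.0 kcal/mol for the 4-methoxyphenyl member and 4.7 kcal/mol for the methoxymethyl member: the methoxymethyl member has the lower barrier, by 3.3 kcal/mol. Between B3LYP/def2-SVP and B3LYP-D3(BJ)/def2-SVP the two barriers move by -5.3 kcal/mol (the 4-methoxyphenyl member) and -4.8 kcal/mol (the methoxymethyl member); the gap, the methoxymethyl member's barrier less the 4-methoxyphenyl member's, goes from -3.8 kcal/mol to -3.3 kcal/mol: a move of 0.5 kcal/mol. Among 242 counted pairs that 245 reactions of the class form, the sizes of the moves have these medians: 5.9 kcal/mol for a barrier, 0.7 kcal/mol for a gap; for eight of ten gaps the move is 2.1 kcal/mol or less; where the gap is called at B3LYP/def2-SVP, in 137 pairs, the order holds at B3LYP-D3(BJ)/def2-SVP in 104, turns in 15 and is too close to call in 18; this pair is one of those counted. As for a further pair of this class, the gap at B3LYP/def2-SVP carries over to B3LYP-D3(BJ)/def2-SVP as it is, within 2.1 kcal/mol in eight cases of ten; a barrier by itself moves by 5.9 kcal/mol in the median, at least twice as far as a gap (0.7 kcal/mol); the 2.1 kcal/mol comes from the spread of the gaps' moves and says nothing of the error of either level. The gap of this pair moves by 0.5 kcal/mol, which lies within the 2.1 kcal/mol that covers eight cases of ten; the pair's order holds: the methoxymethyl member has the lower barrier at B3LYP/def2-SVP and at B3LYP-D3(BJ)/def2-SVP.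

How often such an estimate holds was counted on some computed cases of the class; for further cases it may hold less often.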